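Student: How high is the barrier when this tetrazine meets the cyclobutene, and how long are the two new bonds at the transition state?

Tutor: Let us begin with the drawn structures: `[n:8]1[n:5][c:11](-c2ccc(C(Nc3n(Cc4c(F)c([nH]c([nH]4)=O)=O)ccn3)=O)cc2)[n:2][n:6][c:9]1C.[CH:4]1=[CH:7]CC1>>c1(ccc(cc1)C(Nc1nccn1Cc1c(F)c([nH]c(=O)[nH]1)=O)=O)[C@@:11]12[N:2]=[N:6][C@@:9]([N:8]=[N:5]2)(C)[C@@H:4]2CC[C@H:7]12`. Read the left side slowly. The substrate holds a six-membered ring of four nitrogens and two carbons. Going round that ring, the atoms are C9, N6, N2, C11, N5 and N8. C9 carries a methyl group. C11 carries a benzene ring, and the para position of that ring bears an amide carbonyl with a long side chain on its nitrogen. The cyclobutene is a ring of four carbons. Its double bond joins C4 and C7.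

Now read the right side. C11 is bonded to C7 and C9 is bonded to C4, so two bonds form. C7-C4 turns into a single bond. In the product C9 and C11 are joined by two bridges, one through N6 and N2 and one through N5 and N8, and each bridge holds a nitrogen-nitrogen double bond.

This is a cycloaddition of an alkene to a tetrazine, as far as the bicycle that still holds nitrogen.

Before any number, let us hear a forecast made from the drawing. The forecaster saw the drawings, the bonds that change, the method and what was asked, and no number. The forecaster reasoned that the four nitrogens would make the ring a strong electron acceptor. The forecaster expected the aryl ring and its para amide carbonyl to pull a little more density away. It expected the methyl group on C9 to donate slightly and oppose this. The forecaster thought the alkene of the cyclobutene would distort easily. The forecaster expected substitution at both tetrazine carbons to cost some reactivity. The forecaster judged that dispersion attraction between the partners should help. The forecaster inferred a figure for the barrier from these effects.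

The forecaster pictured both forming bonds as long at the transition state. The forecaster reasoned that the two ends would differ. It reasoned that bonding at C9 would keep the aryl conjugation at C11. It thought the aryl ring could stabilise negative charge building at C11. It thought C11 would have to pyramidalise against that conjugation. It expected C9-C4 to be slightly shorter than C11-C7.

Now for the calculation. The origin of energies and geometries is a neural network potential, OrbMol v2. The potential imitates ωB97M-V with def2-TZVPD. A small network trained on like steps at the potential's target DFT level corrected both geometries and energies. The zero is the separate molecules, with gas-phase electronic energy.

Your first question concerned the height of the step. The computation returns a barrier of 6.9 kcal/mol. The blind forecast of 11.0 kcal/mol for the barrier lies 4.1 kcal/mol over the calculated value. The step as a whole carries a -31.6 kcal/mol reaction energy, between the separate, relaxed molecules of both sides. The barrier belongs to one starting conformer.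

Your second question needs a look at the transition state itself. GFN2-xTB yielded charges and Wiberg bond orders. The two forming bonds show C11-C7 with a bond order of 0.27 at the saddle point and C9-C4 with a bond order of 0.31. The bond between the alkene carbons appears as C7-C4 with a bond order of 1.52. Around C11 the ring bonds appear as N2-C11 with a bond order of 1.23 and C11-N5 with a bond order of 1.24. Around C9 the ring bonds appear as C9-N6 with a bond order of 1.22 and C9-N8 with a bond order of 1.23. The two nitrogen-nitrogen bonds that are double in the drawn bicycle appear as N6-N2 with a bond order of 1.55 and N5-N8 with a bond order of 1.53.

Now the lengths you asked about. For scale, the finished bonds stand at C11-C7 at 1.55 Å at the path's product end and C9-C4 at 1.54 Å at the path's end. The calculation places C11-C7 at 2.18 Å in the transition structure, and the forecast of 2.29 Å for C11-C7 is 0.11 Å longer than the calculated value. Its partner bond appears as C9-C4 at 2.12 Å at the saddle point. The guess of 2.21 Å for C9-C4 is 0.09 Å longer than the calculated value.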